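`C[C@H:6]1[CH:4]=[C:1](c2ccc(F)cc2)[CH2:2][S:5]1(=O)=O>>C/[CH:6]=[CH:4]/[C:1](c1ccc(F)cc1)=[CH2:2].O=[S:5]=O`

`CC(=O)OC[C:1]1=[CH:4][C@H:6](C)[S:5](=O)(=O)[CH2:2]1>>CC(=O)OC[C:1](/[CH:4]=[CH:6]/C)=[CH2:2].O=[S:5]=O`

The two reactions shown share their class: either one, taken from left to right as drawn, is a cheletropic loss of sulfur dioxide from a 3-sulfolene to a diene.

Same in both: the reacting atoms carry the same labels, so one account covers the two reactions. The left-hand side is a single molecule, a five-membered ring of S5, C2, C1, C4 and C6. S5 bears two oxygens, C2 is a methylene carbon, C6 bears a methyl group, and the ring's double bond joins C4 and C1. The right-hand side is two molecules: an open-chain diene, and sulfur dioxide, which holds S5 and its two oxygens.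

Gone on the right: C6-S5 and C2-S5 break, so the ring is open and S5 has no bond to carbon. New on the right: C6-C4 rises to a double bond, C1-C2 rises to a double bond, and C4-C1 drops to a single bond. The diene chain reads C2, C1, C4, C6, with the methyl group on C6 and C2 as the terminal methylene.

The one change between the members is the group on C1. In the 4-fluorophenyl member, a benzene ring is bonded to C1 through one ring carbon, with fluorine para to that carbon. In the acetoxymethyl member, a methylene carbon is bonded to C1 and carries the acetate oxygen. On both sides the group sits directly on C1, an atom whose bonds change; on the left-hand side C1 has no bond to S5.

For both members the reaction energy is taken between the separate, relaxed molecules of the two sides, right-hand side less left-hand side; which member has the lower, that is the more negative, reaction energy is said only for differences above 1.0 kcal/mol; the four numbers rest on the structures optimised in the gas phase; neither the kind of energy nor the level changes: each number is an electronic reaction energy at B3LYP-D3(BJ)/def2-SVP.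

Taken in the gas phase, the reaction energy is 10.2 kcal/mol in the 4-fluorophenyl member's case and 8.8 kcal/mol in the acetoxymethyl member's; the difference comes to 1.4 kcal/mol, and the lower value belongs to the acetoxymethyl member.

In a conductor-like polarizable continuum model of acetonitrile, 14.2 kcal/mol is computed as the reaction energy of the 4-fluorophenyl member, 12.1 kcal/mol as that of the acetoxymethyl member; the acetoxymethyl member's reaction energy is the lower of the two, by 2.1 kcal/mol.

The difference, the acetoxymethyl member's reaction energy less the 4-fluorophenyl member's, is itself a reaction energy: that of a formal exchange, the acetoxymethyl member's reaction run forwards and the 4-fluorophenyl member's run backwards.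

The step from the gas phase to the conductor-like model of acetonitrile changes the reaction energy of the 4-fluorophenyl member by +4.0 kcal/mol and that of the acetoxymethyl member by +3.3 kcal/mol; the difference between the two changes by 0.7 kcal/mol, from -1.4 kcal/mol to -2.1 kcal/mol.

Within the class (406 counted pairs from 286 reactions), the median shift of a reaction energy is 3.1 kcal/mol in size, the median change of a difference 0.5 kcal/mol; eight in ten differences change by 1.0 kcal/mol or less; a lower member can be named in the gas phase in 299 pairs: in the conductor-like model of acetonitrile the same member is lower in 286, the other in none, and the call is too close in 13; this pair was itself counted for the class.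

On a further pair from this class, the difference in the gas phase serves as the estimate in the conductor-like model of acetonitrile, to within 1.0 kcal/mol eight times out of ten; of the 299 ranked pairs the ranking survives in 286; a difference changes by 0.5 kcal/mol in the median, a reaction energy on its own shifts by 3.1 kcal/mol: at least twice as much; the accuracy of the continuum model is not what these counts test.

For this pair the rule is off by 0.7 kcal/mol, a miss within the 1.0 kcal/mol that covers eight pairs in ten; the acetoxymethyl member stays the lower member, in the gas phase and in the conductor-like model of acetonitrile.

How often such an estimate holds was counted on some computed cases of the class; for further cases it may hold less often.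

The gas-phase reaction energies are better taken from ωB97M-V/def2-TZVP, which on the same geometries gives +18.2 kcal/mol for the 4-fluorophenyl member and +17.7 kcal/mol for the acetoxymethyl member.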